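`CCC(=O)c1cccc(-[c:6]2[n:1][s:3][c:9](=O)[o:7]2)c1`

Bonds to track from the start: C6-O7 and S3-C9, in `CCC(=O)c1cccc(-[c:6]2[n:1][s:3][c:9](=O)[o:7]2)c1>>CCC(=O)c1cccc([C:6]#[N+:1][S-:3])c1.O=[C:9]=[O:7]`. As drawn, from left to right, this step is a loss of carbon dioxide from a 1,3,4-oxathiazol-2-one to a nitrile sulfide.

C6-O7 and S3-C9 both break, and no two atoms that start apart end up joined to each other. The reactant, `CCC(=O)c1cccc(-[c:6]2[n:1][s:3][c:9](=O)[o:7]2)c1`, is a benzene ring with two substituents meta to each other: a propanoyl group and a five-membered heterocycle. Going round the heterocycle by label gives C6, N1, S3, C9, O7 and back to C6. The benzene ring is attached at C6, and C9 carries an exocyclic carbonyl oxygen that has no label. The reactant is drawn with no formal charges. The two broken bonds cut the heterocycle into two pieces. One piece holds C6, N1 and S3 and remains attached to the benzene ring: this is `CCC(=O)c1cccc([C:6]#[N+:1][S-:3])c1`, the nitrile sulfide. With O7 gone from C6, C6-N1 rises to a triple bond as drawn. With C9 gone from S3, sulfur is the end atom of the new chain. The drawing gives N1 a formal plus charge and S3 a formal minus charge, and this product is neutral overall. The other piece holds C9, O7 and the unlabelled oxygen: this is `O=[C:9]=[O:7]`, carbon dioxide. C9-O7 rises to a double bond, and C9 ends up with a double bond to each of the two oxygens.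

In this class one molecule becomes two; a single level serves throughout, B3LYP-D3(BJ)/def2-SVP in the gas phase, for geometries and harmonic frequencies too; both reaction energies are taken between the separate, relaxed molecules of the two sides, the reactant side's energy being taken off the product side's; each species counts as an ideal gas at 1 atm, 298.15 K. This step's reaction energy is 15.1 kcal/mol in electronic energy and 1.0 kcal/mol in free energy: a correction of -14.1 kcal/mol. By itself the entropy term is -12.8 kcal/mol: each of the two products has translation and rotation of its own, where the one reactant had a single share; the rest of the correction, -1.3 kcal/mol, is zero-point energy and thermal enthalpy. For the 8,144 computed steps of whatever class in which one molecule becomes two, the largest with 24 non-hydrogen atoms, the corrections centre on a median of -15.1 kcal/mol, with four in five between -17.1 kcal/mol and -13.3 kcal/mol; a step of an unknown class can go by this: take 15.1 kcal/mol off its electronic reaction energy, give or take 2.0 kcal/mol. The margin is too narrow for some kinds of splitting, though, which take off about 18 kcal/mol. In this class by itself 261 steps are counted: a median correction of -14.0 kcal/mol, with four in five from -14.4 kcal/mol to -13.8 kcal/mol; the step told here stands inside that range. The reaction energy in free energy of a further step of this class is estimated by its electronic reaction energy less 14.0 kcal/mol, the margin being 0.4 kcal/mol, as far as that range reaches from the median; such a margin covers the correction alone and says nothing of how accurate either reaction energy is. On this step, by the count of molecules alone, 15.1 kcal/mol less 15.1 kcal/mol gives 0.0 kcal/mol, 1.0 kcal/mol from the computed 1.0 kcal/mol: inside the count's margin of 2.0 kcal/mol. The class's rule, worked likewise: 15.1 kcal/mol less 14.0 kcal/mol gives 1.1 kcal/mol, 0.1 kcal/mol from the computed 1.0 kcal/mol, inside the class's margin of 0.4 kcal/mol; here the class's rule comes nearer.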